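In `C[C:6]#[N+:2][O-:8].CN(C)[C:9]#[N:1]>>CN(C)[c:9]1[o:8][n:2][c:6](C)[n:1]1`, the two bonds to be made are C6-N1 and O8-C9, and the triple bonds C6-N2 and N1-C9 have to become double bonds in a Kekulé drawing of the product. As drawn, from left to right, this step is a 1,3-dipolar cycloaddition of a nitrile oxide to a cyano group. The first reactant, `C[C:6]#[N+:2][O-:8]`, is acetonitrile oxide: its chain of C6, N2 and O8 has a formal positive charge on N2, a formal negative charge on O8 and a methyl group on C6. The second reactant, `CN(C)[C:9]#[N:1]`, is dimethylcyanamide, with a dimethylamino group on C9 of the cyano group. The two ends of the chain are C6 and O8, and the two ends of the cyano group are N1 and C9. C6-N1 joins the carbon of the nitrile oxide to the cyano nitrogen, and O8-C9 joins the oxygen of the nitrile oxide to the cyano carbon. The single product, `C[c:6]1[n:2][o:8][c:9](N(C)C)[n:1]1`, is an oxadiazole with a ring of five atoms, in the sequence O8, N2, C6, N1, C9, and it carries no formal charges. In this class two molecules become one; the two reaction energies told here are taken between the separate, relaxed molecules of the two sides, as the product side's energy less the reactant side's; everything here is at B3LYP-D3(BJ)/def2-SVP in the gas phase, the geometries and harmonic frequencies too. This step's reaction energy: -64.7 kcal/mol in electronic energy, -60.4 kcal/mol with zero-point energy; the correction is +4.3 kcal/mol. Every vibration keeps some energy even at absolute zero, its zero-point energy; two molecules end as one, so free motion has turned into further vibrations, and the product side holds more zero-point energy. Leaving the class aside and counting all 22,029 computed steps in which two molecules become one, none larger than 28 non-hydrogen atoms, the correction has a median of +4.5 kcal/mol, and four in five lie between +3.4 kcal/mol and +5.6 kcal/mol; for a step whose class is not counted, that gives: electronic reaction energy plus 4.5 kcal/mol, margin 1.1 kcal/mol. That count is mostly of cycloadditions, though, and a whole class of any kind can lie outside its margin. Among 66 counted steps of this class the median correction is +4.1 kcal/mol; +3.7 kcal/mol to +5.3 kcal/mol holds four in five; this step lies inside that range. The class's rule gives a further step's reaction energy with zero-point energy as its electronic reaction energy plus 4.1 kcal/mol, give or take 1.2 kcal/mol, as far as that range reaches from the median; the margins told here describe the correction's spread, not the reaction energy's accuracy. On this step, by the count of molecules alone, -64.7 kcal/mol plus 4.5 kcal/mol gives -60.2 kcal/mol, 0.2 kcal/mol from the computed -60.4 kcal/mol: inside the count's margin of 1.1 kcal/mol. With the class known, -64.7 kcal/mol plus 4.1 kcal/mol comes to -60.6 kcal/mol, which leaves 0.2 kcal/mol to the computed -60.4 kcal/mol, inside the class's margin of 1.2 kcal/mol; on this step neither rule is the closer.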